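The question is how high the barrier of the step drawn next stands, given that one saddle point can be quoted as several correct numbers. In `CO[Si:6]C.Clc1ccc([SiH3:7])cc1>>CO[Si@H:6](C)[SiH2:7]c1ccc(Cl)cc1`, Si6 carries a methoxy group and a methyl group, while Si7 carries three hydrogens, H7 among them, and a benzene ring with chlorine para to the silicon. Comparing the two sides, Si6-Si7 forms, Si6-H7 forms and Si7-H7 breaks. The step drawn here, read from left to right, is an insertion of a silylene into the Si-H bond of a hydrosilane.

How high does the saddle point stand? How far does the figure move from one kind of energy to the next, and from one level of theory to the next? Where does the step end?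

Unless something else is named, an energy here is an electronic energy at ωB97M-V/def2-TZVP on geometries from B3LYP-D3(BJ)/def2-SVP in the gas phase and a barrier is counted from the complex of the two partners. For this saddle point the calculation finds a barrier that comes to 11.0 kcal/mol in electronic energy above the complex of the two partners at ωB97M-V/def2-TZVP//B3LYP-D3(BJ)/def2-SVP in the gas phase.

The next kind of energy carries the zero-point term, and there the step has a barrier that comes to 10.9 kcal/mol in electronic energy with zero-point energy above the complex of the two partners at ωB97M-V/def2-TZVP//B3LYP-D3(BJ)/def2-SVP in the gas phase. The enthalpy of activation is the difference in enthalpy between the saddle point and its starting minimum, with the electronic energy joined by zero-point, thermal and pressure-volume terms. The step then shows a barrier that comes to 9.8 kcal/mol in enthalpy above the complex of the two partners at ωB97M-V/def2-TZVP//B3LYP-D3(BJ)/def2-SVP in the gas phase. Free energy comes next, and the harmonic treatment yields a barrier that comes to 13.2 kcal/mol in free energy (harmonic, 1 atm) above the complex of the two partners at ωB97M-V/def2-TZVP//B3LYP-D3(BJ)/def2-SVP in the gas phase. The treatment of the low modes is a further choice, and with it the calculation arrives at a barrier that comes to 12.3 kcal/mol in free energy (low modes after Grimme, 1 atm) above the complex of the two partners at ωB97M-V/def2-TZVP//B3LYP-D3(BJ)/def2-SVP in the gas phase. The standard state is the final choice of this kind. The harmonic treatment then yields a barrier that comes to 13.2 kcal/mol in free energy (harmonic, 1 M) above the complex of the two partners at ωB97M-V/def2-TZVP//B3LYP-D3(BJ)/def2-SVP in the gas phase, and the treatment of the low modes yields a barrier that comes to 12.3 kcal/mol in free energy (low modes after Grimme, 1 M) above the complex of the two partners at ωB97M-V/def2-TZVP//B3LYP-D3(BJ)/def2-SVP in the gas phase.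

The level of theory is the other variable, and the structures stay as they are while it changes. Keeping the structures of the saddle point and of the minima on both sides as B3LYP-D3(BJ)/def2-SVP gave them, the barrier in electronic energy above the complex of the two partners in the gas phase is 12.2 kcal/mol at B3LYP-D3(BJ)/def2-SVP, 13.1 kcal/mol at M06-2X/6-311+G(d,p), 10.6 kcal/mol at M06-2X/def2-TZVP and 11.0 kcal/mol at ωB97M-V/def2-TZVP. Now each of two of these levels goes against the level of the geometries, one at a time. In the first comparison, set against B3LYP-D3(BJ)/def2-SVP, M06-2X/6-311+G(d,p)//B3LYP-D3(BJ)/def2-SVP moves the barrier, counted from the complex of the two partners, by 0.9 kcal/mol: the two values count as about the same; both barriers are in electronic energy in the gas phase. In the second comparison, set against B3LYP-D3(BJ)/def2-SVP, M06-2X/def2-TZVP//B3LYP-D3(BJ)/def2-SVP lowers the barrier, counted from the complex of the two partners, by 1.6 kcal/mol; both barriers are in electronic energy in the gas phase.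

What remains is where the step leads: the minimum in which Si6 bears the former H7 and is bonded to Si7. The path has a reaction energy that comes to -34.7 kcal/mol in electronic energy between the minima at the two ends of the path at B3LYP-D3(BJ)/def2-SVP in the gas phase. The step shows a reaction energy that comes to -34.1 kcal/mol in electronic energy between the minima at the two ends of the path at ωB97M-V/def2-TZVP//B3LYP-D3(BJ)/def2-SVP in the gas phase.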